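`[N-:5]=[N+:2]=[O:6].Fc1c(F)c(F)c([C:1]#[CH:9])c(F)c1F`

A single group separates these two reactions: the group on C1 is pentafluorophenyl in one and (methoxycarbonyl)methyl in the other. The pentafluorophenyl member is drawn as `[N-:5]=[N+:2]=[O:6].Fc1c(F)c(F)c([C:1]#[CH:9])c(F)c1F>>Fc1c(F)c(F)c(-[c:1]2[n:5][n:2][o:6][cH:9]2)c(F)c1F`, and the (methoxycarbonyl)methyl member as `[N-:5]=[N+:2]=[O:6].COC(=O)C[C:1]#[CH:9]>>COC(=O)C[c:1]1[n:5][n:2][o:6][cH:9]1`. Both take the same partner, `[N-:5]=[N+:2]=[O:6]`, across the carbon-carbon triple bond. Two bonds form, N5-C1 and O6-C9, and a ring of five atoms closes. C1 gains a bond in the step, and the varied group stands directly on it. C9, the other end of the triple bond, carries its hydrogen and gains O6. Two things are open. How high is the barrier in each member? And does a change on C1 show up at N5-C1 alone, or at O6-C9 as well?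

Start with the barrier. Unless something else is named, an energy here is an electronic energy at ωB97M-V/def2-TZVP on geometries from B3LYP-D3(BJ)/def2-SVP in the gas phase and a barrier is counted from the separated molecules. In the calculation, going from the pentafluorophenyl member to the (methoxycarbonyl)methyl member lowers the barrier in electronic energy above the separated molecules at ωB97M-V/def2-TZVP//B3LYP-D3(BJ)/def2-SVP in the gas phase by 1.1 kcal/mol, from 29.7 kcal/mol to 28.6 kcal/mol.

Now the transition state of each member, where the reacting atoms form a ring of five atoms. The group stands on C1. The next bond to ask about is N5-C1. How long is it in each member? N5-C1 at the transition state of the (methoxycarbonyl)methyl member, 2.06 Å, is shorter than that bond at the transition state of the pentafluorophenyl member, 2.10 Å. The other new bond closes at C9, next to C1. What does the optimised geometry give for O6-C9? O6-C9 at the transition state of the (methoxycarbonyl)methyl member, 2.11 Å, is longer than that bond at the transition state of the pentafluorophenyl member, 2.04 Å.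

Lengths give one view of the two bonds, and bond orders give another: bond orders are Wiberg bond orders in the IAO basis, at B3LYP-D3(BJ)/def2-SVP. How far have the two new bonds come on that measure? The mean share of their change in bond order that the two forming bonds have made at the transition state of the pentafluorophenyl member, 28%, and that at the transition state of the (methoxycarbonyl)methyl member, 27%, are about the same. Within each member, how do N5-C1 and O6-C9 stand against each other? At the transition state of the pentafluorophenyl member, N5-C1 and O6-C9 are about equally far along, and at the transition state of the (methoxycarbonyl)methyl member, N5-C1 and O6-C9 are about equally far along. How evenly do they change? The optimised structures have a synchronicity of 0.97 at the transition state of the pentafluorophenyl member and a synchronicity of 0.92 at the transition state of the (methoxycarbonyl)methyl member. Along the path, the transition state is early in both members.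

Where does each step end in the calculation? The reaction energy in electronic energy between the separate, relaxed molecules of the two sides at ωB97M-V/def2-TZVP//B3LYP-D3(BJ)/def2-SVP in the gas phase for the pentafluorophenyl member, -43.6 kcal/mol, is higher than that for the (methoxycarbonyl)methyl member, -47.8 kcal/mol. A second pair of computed barriers stands beside the first: the barrier in electronic energy above the separated molecules at B3LYP-D3(BJ)/def2-SVP in the gas phase for the pentafluorophenyl member, 25.2 kcal/mol, is higher than that for the (methoxycarbonyl)methyl member, 23.4 kcal/mol.

How does the O6-C9 distance at the transition state sit beside the barrier?

In this pair the lower barrier in electronic energy above the separated molecules at ωB97M-V/def2-TZVP//B3LYP-D3(BJ)/def2-SVP in the gas phase goes with the longer O6-C9 distance at the transition state.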